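`CO[B:3](OC)[C@@H:1]1[CH:5]=[CH:2][CH:8]=[C:7]1F`

The reactant is a five-membered carbon ring that bears a boryl group and a fluorine atom. C1 is the saturated ring carbon: it carries one hydrogen and the dimethoxyboryl group, whose boron is B3. Next to it stands C7, which carries the fluorine and is double-bonded to C8. On the other side of C1 stands C5, double-bonded to C2.

The step as drawn is `CO[B:3](OC)[C@@H:1]1[CH:5]=[CH:2][CH:8]=[C:7]1F>>CO[B:3](OC)[C@:7]1(F)[CH:1]=[CH:5][CH:2]=[CH:8]1`.

The step drawn here, read from left to right, is a [1,5]-sigmatropic shift of a boryl group around a cyclopentadiene ring.

As drawn, B3-C7 forms and B3-C1 breaks. C1-C5 and C8-C2 each rise to a double bond, while C7-C8 and C2-C5 each drop to a single bond.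

The forecaster reasoned that the empty orbital on boron would let it bridge C1 and C7, and that the ring pi system would reorganise meanwhile. It reasoned that nothing would leave and no species would form in between, so the path should have a single transition state and run in one concerted stage. The forecaster expected the breaking of B3-C1 and the forming of B3-C7 to proceed together along a single coordinate, with neither clearly ahead of the other. The forecaster thought that the fluorine on C7 would lose its vinylic conjugation, and it expected the product to lie above the reactant. A step of that kind should have a late transition state, with boron already closer to C7 than to C1 and the ring pi system largely rearranged. The forecaster argued that the two methoxy groups would weaken the acceptor power of boron, and it estimated a barrier from that weakening, the short migration distance and the expected energy balance.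

Now to the calculation. What follows is electronic energy at B3LYP-D3(BJ)/def2-SVP in the gas phase wherever nothing else is named, with each barrier counted from the minimum at the reactant end of the path. By bond order is meant the Wiberg bond order in the IAO basis.

Take the two bonds at boron, B3-C7 and B3-C1: 24% into the stretch of the path in which the bonds change, the electronic energy at B3LYP-D3(BJ)/def2-SVP in the gas phase stands at 9.0 kcal/mol above the minimum at the reactant end of the path; B3-C7 is 2.22 Å long (bond order 0.11), B3-C1 is 1.63 Å long (0.81).

Where does the transition state lie? The transition state lies at 57% of the stretch of the path in which the bonds change. As for its position, the blind forecast that the transition state would be late does not hold: the two forming and breaking bonds have made 55% of their change in bond order at the transition state, on average: by that measure (under 40% early, over 60% late) it is central; where it lies on the way, in per cent of the stretch, is another measure.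

The height of that saddle point comes next. The climb comes out as a 22.4 kcal/mol barrier in electronic energy above the minimum at the reactant end of the path at ωB97M-V/def2-TZVP//B3LYP-D3(BJ)/def2-SVP in the gas phase. Beside it stands a 21.7 kcal/mol barrier in electronic energy above the minimum at the reactant end of the path at B3LYP-D3(BJ)/def2-SVP in the gas phase. The blind forecast of 20.0 kcal/mol for the barrier in electronic energy above the minimum at the reactant end of the path at B3LYP-D3(BJ)/def2-SVP in the gas phase lies 1.7 kcal/mol under the calculated value and counts as a hit.

The calculation also locates the midpoint of each bond's change. B3-C7 is half changed at 53% of the stretch of the path in which the bonds change, and B3-C1 is half changed at 55% of that stretch. The blind forecast that the two bonds would change together along the path is left without a verdict here.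

Return now to B3-C7 and B3-C1: 97% into the stretch of the path in which the bonds change, the electronic energy at B3LYP-D3(BJ)/def2-SVP in the gas phase stands at 13.0 kcal/mol above the minimum at the reactant end of the path; B3-C7 is 1.63 Å long (bond order 0.81), B3-C1 is 2.32 Å long (0.09).

Between the two ends of the path the calculation gives a reaction energy of 11.4 kcal/mol in electronic energy between the minima at the two ends of the path at B3LYP-D3(BJ)/def2-SVP in the gas phase.

How many stages does the path run in? The blind forecast that the path would run in one stage holds: the path has a single stage.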